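Student: How close can somebody come to this transition state with nothing but the drawn structures to go on?

Start with what the forecaster could see, and what was hidden from it. It saw the two reacting molecules and the product, the list of bonds that change, the method and the medium, and the questions asked. It saw none of the calculated energies, lengths or bond orders. To name the molecules: partner A is `C[C:3]1=[CH:4]C[CH:2]=[CH:9]1`, which bears C2, C3, C4 and C9, and partner B is `[CH2:7]=[C:1](Cl)C=O`, which bears C1 and C7. Partner A is a five-membered ring with two double bonds and a methyl group on C3. Partner B has a methylene end, C7, and next to it C1, which bears a chlorine atom and an aldehyde group. The whole step reads `C[C:3]1=[CH:4]C[CH:2]=[CH:9]1.O=C[C:1](Cl)=[CH2:7]>>C[C:3]1=[CH:9][C@@H:2]2C[C@H:4]1[CH2:7][C@:1]2(Cl)C=O`. Two bonds form, C4-C7 and C2-C1. The drawn double bonds C4-C3, C9-C2 and C7-C1 each drop to a single bond. C3-C9 rises to a double bond. The reacting atoms make a ring of six atoms at the transition state, and the path studied is the endo one, with the aldehyde carbonyl group s-cis to the reacting double bond beside it.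

Now the reasoning from these drawings. The forecaster reasoned that the chlorine and the aldehyde group on C1 pull electron density out of the double bond of partner B. It thought that the methyl group on C3 pushes electron density into partner A. The forecaster concluded that the two molecules suit each other, so the intrinsic climb should be small. It also expected a price in free energy for bringing two separate molecules into one, and that price would be added to the climb.

On the two new bonds, the forecaster argued that C1 carries two substituents and can best carry developing positive or radical character (a mistake as to the charge, since the aldehyde group suits C1 to negative character, not positive), so the bond to it should trail and stay long. The forecaster pictured C7 as the open end that C4 would attack, so C4-C7 should be the shorter of the two and further on its way. It expected both contacts to remain weak, and it expected partner A to be bent only slightly. The forecaster inferred that the saddle point would lie early on the way to the product.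

Then comes the calculation, taken one thing at a time, beginning with the geometry. The optimised saddle point has a C4-C7 distance of 2.00 Å at the transition state. For this contact, the forecast of 2.08 Å for C4-C7 came out 0.08 Å too long, which counts as a hit. The other contact appears as a C2-C1 distance of 2.82 Å. The forecast of 2.60 Å for C2-C1 came out 0.22 Å too short. For scale, the finished product shows a C4-C7 distance of 1.56 Å at the product end of the path and a C2-C1 distance of 1.57 Å.

The next question is how much bonding stands behind these lengths. A word on terms: by bond order is meant the Wiberg bond order in the IAO basis, by charge the IAO charge, at B3LYP-D3(BJ)/def2-SVP. In these terms the bond order of C2-C1 at the transition state, 0.13, is smaller than that of C4-C7, 0.49. Counted as progress, C4-C7 stands at 49% of its change in bond order at the transition state, whereas C2-C1 stands at 14% of its change in bond order. The old double bonds can be asked in the same way: the calculation finds C4-C3 with a bond order of 1.35, C9-C2 with a bond order of 1.59 and C7-C1 with a bond order of 1.39. Over both new bonds, on average the two forming bonds stand at 31% of their change in bond order. As to where on the path the saddle point lies, the blind forecast that the transition state would be early holds: this is an early transition state.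

What remains is the height of the climb. The convention is this: unless something else is named, an energy here is a free energy (low modes after Grimme, 1 atm) at ωB97X-D/def2-SVP on geometries from B3LYP-D3(BJ)/def2-SVP in the gas phase, and a barrier is counted from the separated molecules. Between the two ends of the reaction there is a -17.5 kcal/mol reaction energy in free energy (low modes after Grimme, 1 atm) between the separate, relaxed molecules of the two sides at ωB97X-D/def2-SVP//B3LYP-D3(BJ)/def2-SVP in the gas phase. The saddle point itself stands at a barrier of 21.5 kcal/mol in free energy (low modes after Grimme, 1 atm) above the separated molecules at ωB97X-D/def2-SVP//B3LYP-D3(BJ)/def2-SVP in the gas phase. Regarding that height, the blind forecast of 22.0 kcal/mol for the barrier in free energy (low modes after Grimme, 1 atm) above the separated molecules at ωB97X-D/def2-SVP//B3LYP-D3(BJ)/def2-SVP in the gas phase came out 0.5 kcal/mol too high, which counts as a hit.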